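`CC(=O)[C:7](/[CH:1]=[CH:5]\[CH:2]=[CH2:9])=[CH2:4]>>CC(=O)[C:7]1=[CH:1][CH:5]=[CH:2][CH2:9][CH2:4]1`

`FC(F)(F)[C:7](/[CH:1]=[CH:5]\[CH:2]=[CH2:9])=[CH2:4]>>FC(F)(F)[C:7]1=[CH:1][CH:5]=[CH:2][CH2:9][CH2:4]1`

As drawn, from left to right, either reaction is a 6 pi electrocyclic ring closure.

One change separates the two drawings: the group on C7. In the acetyl member, C7 carries a carbonyl carbon that bears a methyl group; in the trifluoromethyl member, C7 carries a carbon that bears three fluorines. Everything else is drawn alike. Each reactant is an open chain of six carbons, running C4, C7, C1, C5, C2, C9, with three double bonds alternating with two single bonds. The middle double bond, C5-C1, is drawn cis, and the two chain ends, C4 and C9, are methylene carbons.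

The bond changes are the same in both members. The chain ends join: C9-C4 forms, and no bond breaks. C7-C4 drops to a single bond, C5-C1 drops to a single bond, and C9-C2 drops to a single bond. C1-C7 rises to a double bond, and C2-C5 rises to a double bond.

The changed group sits on C7, directly next to C4, one end of the new bond. The bonds inside the group stay as drawn. Each product is a six-membered carbon ring with two conjugated double bonds and two adjacent methylene carbons, and the group stays on a carbon of one ring double bond.

Every barrier below is an electronic energy in the gas phase; the zero of both barriers is the reactant at its lowest located minimum; which barrier is the lower is said only for gaps over 1.0 kcal/mol; the geometries come from B3LYP-D3(BJ)/def2-SVP for both levels.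

At B3LYP-D3(BJ)/def2-SVP one finds a barrier of 22.3 kcal/mol for the acetyl member and of 24.0 kcal/mol for the trifluoromethyl member: the acetyl member has the lower one, by 1.7 kcal/mol.

The acetyl member's barrier stands at 25.6 kcal/mol and the trifluoromethyl member's at 25.5 kcal/mol at ωB97M-V/def2-TZVP, a gap of 0.1 kcal/mol: too close to call.

Going from B3LYP-D3(BJ)/def2-SVP to ωB97M-V/def2-TZVP, the barrier of the acetyl member moves by +3.3 kcal/mol, that of the trifluoromethyl member by +1.5 kcal/mol; taken as the trifluoromethyl member's barrier less the acetyl member's, the gap is +1.7 kcal/mol at B3LYP-D3(BJ)/def2-SVP and -0.1 kcal/mol at ωB97M-V/def2-TZVP, a move of 1.8 kcal/mol.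

Taking the counted pairs of the class together, 108 pairs of 88 reactions, barriers move by 2.4 kcal/mol in the median, gaps by 0.7 kcal/mol, each taken without its sign; in eight of ten pairs the gap moves by 1.4 kcal/mol at most; the order that is called at B3LYP-D3(BJ)/def2-SVP, in 74 pairs, stands at ωB97M-V/def2-TZVP in 47, is turned round in none and is too close to call in 27; the count holds this pair too.

If a further pair of this class is in question, the gap at ωB97M-V/def2-TZVP is usually found within 1.4 kcal/mol of the gap at B3LYP-D3(BJ)/def2-SVP; a barrier by itself moves by 2.4 kcal/mol in the median, at least twice as far as a gap (0.7 kcal/mol); what is counted is how the change of level carries through a pair, not the error of either level.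

Here the gap moves by 1.8 kcal/mol and so lies beyond the 1.4 kcal/mol that eight of ten keep; and the order that is called at B3LYP-D3(BJ)/def2-SVP cannot be called at ωB97M-V/def2-TZVP.

How often such an estimate holds was counted on some computed cases of the class; for further cases it may hold less often.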